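How much of the ring-closing bond exists by the time this open chain reaches its transition state? The step as drawn is `C[C:4]#[N+:2][N-:9][C:3](F)=[CH2:5]>>C[C:4]1=[N:2][N:9]=[C:3](F)[CH2:5]1`.

The step drawn here, read from left to right, is a 1,5-electrocyclisation of an N-vinyl nitrile imine.

Which bonds have to change? In the drawing, C4-C5 forms and no bond breaks. This new bond joins the carbon bearing the methyl group to the methylene end of the chain. C4-N2 goes from a triple bond to a double bond, C3-C5 drops to a single bond, and N9-C3 rises to a double bond. The fluorine sits on C3, one of the atoms of the drawn double bond. The reactant carries a formal positive charge on N2 and a formal negative charge on N9, and the product carries neither. The product is a five-membered ring.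

How far apart are the two carbon ends at the saddle point? The optimised structure has a C4-C5 distance of 2.42 Å at the transition state, against a C4-C5 distance of 1.51 Å at the product end of the path.

How much bond does that distance hold? Here charges are IAO charges and bond orders are Wiberg bond orders in the IAO basis, at B3LYP-D3(BJ)/def2-SVP. The new link shows a bond order of 0.33 for C4-C5 at the transition state, and C4-C5 has covered 27% of the way to its product bond order.

What has become of the bonds along the chain at this point? They stand with a bond order of 2.10 for C4-N2, a bond order of 1.47 for C3-C5 and a bond order of 1.36 for N9-C3. Next along the chain comes a bond order of 1.29 for N9-N2.

Which charges do the two carbon ends carry as they approach each other? The methylene end has C5 with a charge of -0.45 e at the reactant end of the path and C5 with a charge of -0.44 e at the transition state. Its partner has C4 with a charge of 0.04 e at the reactant end of the path and C4 with a charge of 0.10 e at the transition state.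

Where between reactant and product does the saddle point lie? This is an early transition state, and along the path the bonds change in one stage.

How high is the climb? Throughout, barriers are counted from the minimum at the reactant end of the path; unless something else is named they are given in free energy (harmonic, 1 atm), in the gas phase, at ωB97M-V/def2-TZVP//B3LYP-D3(BJ)/def2-SVP. The climb to the saddle point comes out as a 17.0 kcal/mol barrier in free energy (harmonic, 1 atm) above the minimum at the reactant end of the path at ωB97M-V/def2-TZVP//B3LYP-D3(BJ)/def2-SVP in the gas phase.

Where does the step end? For the finished ring, the calculation gives a reaction energy in free energy (harmonic, 1 atm) between the minima at the two ends of the path at ωB97M-V/def2-TZVP//B3LYP-D3(BJ)/def2-SVP in the gas phase that comes to -43.5 kcal/mol.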